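How does this nitrile sulfide join the alkene, and how high is the climb?

Good question. Let us take it slowly and start at the reactant end of the path, with both molecules exactly as drawn: `c1ccc([C:3]#[N+:8][S-:4])cc1.N#CC[CH:1]=[CH2:7]>>N#CC[C@H:1]1[S:4][N:8]=[C:3](c2ccccc2)[CH2:7]1`. The step drawn here, read from left to right, is a 1,3-dipolar cycloaddition of a nitrile sulfide to an alkene.

Read the left side atom by atom. In `c1ccc([C:3]#[N+:8][S-:4])cc1` a phenyl ring is bonded to C3, C3 is joined to N8 by a triple bond, and N8 is joined to S4. As drawn, N8 bears a formal positive charge and S4 a formal negative charge. In `N#CC[CH:1]=[CH2:7]` C1 and C7 share a double bond. C7 is the methylene end, and C1 bears a methylene group that holds the cyano group.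

Now the right side. The molecule `N#CC[C@@H:1]1[CH2:7][C:3](c2ccccc2)=[N:8][S:4]1` contains a five-membered ring made of one sulfur, one nitrogen and three carbons. Trace that ring with the labels: C1, S4, N8, C3, C7, then back to C1. Comparing the two sides tells you what to track. Two bonds form, C3-C7 and S4-C1, and these two new bonds close the ring. C7-C1 drops to a single bond. C3-N8 is drawn triple on the left and double on the right.

The path runs in one stage. With the structures read, we can walk along it. What follows is electronic energy at B3LYP-D3(BJ)/def2-SVP in the gas phase, with each barrier counted from the complex of the two partners, wherever nothing else is named. For the bonds, bond orders are Wiberg bond orders in the IAO basis.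

Keep your eye on the two pairs of atoms that end up bonded, C3 with C7 and S4 with C1: 1% into the stretch of the path in which the bonds change, the electronic energy at B3LYP-D3(BJ)/def2-SVP in the gas phase stands at 8.4 kcal/mol above the complex of the two partners; C3-C7 is 2.69 Å long (bond order 0.05), S4-C1 is 3.05 Å long (0.06).

Where does the transition state lie? The transition state comes at 37% of the stretch of the path in which the bonds change.

How high is the barrier there? The calculation gives a barrier of 14.2 kcal/mol at B3LYP-D3(BJ)/def2-SVP in the gas phase, in electronic energy, above the complex of the two partners. Beside it stands a barrier of 16.6 kcal/mol at ωB97M-V/def2-TZVP//B3LYP-D3(BJ)/def2-SVP in the gas phase, in electronic energy, above the complex of the two partners.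

Is this transition state early or late? Early or late is judged here by the bond orders: on average the two forming bonds have come 28% of their way at the transition state (early under 40%, late over 60%), which makes it early; the place on the way, in per cent of the stretch, is a second measure.

Now return to the same two pairs, C3 with C7 and S4 with C1, at a second point on the path: 76% into the stretch of the path in which the bonds change, the electronic energy at B3LYP-D3(BJ)/def2-SVP in the gas phase stands at 7.4 kcal/mol below the complex of the two partners; C3-C7 is 1.68 Å long (bond order 0.88), S4-C1 is 2.40 Å long (0.72). The path goes on beyond the point at 76% of that stretch: the energy there is still 26.3 kcal/mol above the minimum at the product end of the path. The step has a -33.7 kcal/mol reaction energy at B3LYP-D3(BJ)/def2-SVP in the gas phase, in electronic energy, between the minima at the two ends of the path. On the same geometries the more reliable ωB97M-V/def2-TZVP gives this step a reaction energy of -43.0 kcal/mol.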